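Given `C[S@:8]([CH2:3][CH3:6])=[N:7]C(=O)OC(F)F>>[CH2:6]=[CH2:3].C[S:8][NH:7]C(=O)OC(F)F`, which of H6-N7, H6-C6 and C3-S8 are made and which are broken, and what barrier does the step have?

The step drawn here, read from left to right, is a syn elimination of a sulfilimine over five centres, the nitrogen taking the beta hydrogen, giving an alkene and a sulfenamide.

H6-N7 forms, while H6-C6 and C3-S8 break. H6 passes from C6 to N7. C6-C3 rises to a double bond, and these two carbons make up the ethene `[CH2:6]=[CH2:3]`, each bearing two hydrogens. The reactant `[CH3:6][CH2:3][S@@:8](C)=[N:7]C(=O)OC(F)F` is a sulfilimine in which S8 carries three groups: a methyl group, the ethyl chain attached through C3, and N7, joined to it by a double bond. S8 is drawn with a defined configuration. C3 bears two hydrogens in the reactant, and C6, the terminal carbon of the chain, bears H6 and two further hydrogens. N7 bears the carbonyl carbon of a carbamate group, whose ester oxygen holds a difluoromethyl group. In the sulfenamide `C[S:8][NH:7]C(=O)OC(F)F`, S8 has two neighbours, the methyl group and N7, with the sulfur-nitrogen bond drawn single, and N7 carries the former H6 and the carbonyl carbon.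

The geometries are those optimised in the gas phase, and a solvent model enters by single-point energies on them; the barriers told here are electronic energies, all at B3LYP-D3(BJ)/def2-SVP; each barrier stands above the reactant at its lowest located minimum. This step has a barrier of 22.9 kcal/mol in the gas phase and one of 27.5 kcal/mol in a conductor-like polarizable continuum model of acetonitrile, a shift of +4.6 kcal/mol with the change of medium. With 95 steps of this class counted, the same change of medium shifts the barrier by +3.5 kcal/mol in the median, and by +1.3 kcal/mol to +4.6 kcal/mol in eight of ten; this step belongs to those counted and lies at the upper edge of that span. If a further step of this class is in question, to get the barrier in the conductor-like model of acetonitrile, add 3.5 kcal/mol to the one in the gas phase; the margin that goes with the estimate is 2.2 kcal/mol, the span's greatest distance from the median; such a margin leaves the continuum model's own error aside; more than half of the median shift is margin here (2.2 kcal/mol of 3.5 kcal/mol): the direction carries to a further step, the size much less so. Taking this step as the case, 22.9 kcal/mol plus 3.5 kcal/mol is 26.4 kcal/mol; the calculation in the conductor-like model of acetonitrile gives 27.5 kcal/mol; the gap, 1.1 kcal/mol, lies inside the margin; with nothing added the gap would be 4.6 kcal/mol. With the geometries unchanged, a better level, ωB97M-V/def2-TZVP, gives this step a gas-phase barrier of 33.8 kcal/mol.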